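In the step drawn, which bonds of this azetine change, between which atoms, and how high is its barrier?

Read off the drawing, `C[Si](C)(C)C[C:7]1=[N:8][C@H:5](C)[CH2:9]1>>C[Si](C)(C)C[C:7](=[CH2:9])/[N:8]=[CH:5]\C` has a trimethylsilylmethyl group on C7 and a methyl group on C5, while C9 carries two hydrogens and no other group. The step drawn here, read from left to right, is a four-electron ring opening of a 1-azetine.

The reactant is a four-membered ring of three carbon atoms and one nitrogen atom, and the ring holds one double bond. Around the ring, C7 is joined to N8 by that double bond, and N8 to C5, C5 to C9 and C9 to C7 by single bonds. C7 carries no hydrogen: its three neighbours are N8, C9 and the methylene carbon of the trimethylsilylmethyl group. The silicon atom of that group bears three methyl groups and stands one carbon away from C7. N8 bears no hydrogen and no substituent. C5 holds one hydrogen beside its methyl group and is the stereocentre of the reactant. C9 is the methylene link between C5 and C7.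

C9-C5 breaks, and with it the ring opens. No bond forms between atoms that were apart in the reactant. In the same step, C9-C7 rises to a double bond, N8-C5 rises to a double bond, and C7-N8 drops to a single bond.

The product is an open chain. C9 is now a methylene end on C7, which keeps the trimethylsilylmethyl group, and C5 is an imine carbon with its hydrogen and methyl group, and is no stereocentre. C7 and that methyl group are drawn on the same side of N8-C5.

Both barriers count from the reactant at its lowest located minimum, at B3LYP-D3(BJ)/def2-SVP in the gas phase, with geometries and harmonic frequencies of that level; in this class one molecule passes through the saddle point. The energy that vibrations keep at absolute zero, the zero-point energy, differs between starting point and saddle point: that difference is added. This reaction's barrier: 38.2 kcal/mol in electronic energy, 36.4 kcal/mol with zero-point energy; the correction is -1.8 kcal/mol. In the 329 reactions counted for this class the median correction is -1.8 kcal/mol, four in five from -2.1 kcal/mol to -1.5 kcal/mol. Taking 1.8 kcal/mol off the electronic barrier of each of these reactions gave the one with zero-point energy to within 0.3 kcal/mol in at least four cases in five: the margin to keep. Here: 36.4 kcal/mol with the median correction, 36.4 kcal/mol by the calculation: 0.0 kcal/mol apart, inside the margin.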